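At the reactant end of the path every bond is still as drawn on the left: `C[SiH:4](C)[C:9](c1ccccn1)=[O:3]>>C[SiH:4](C)[O:3][C:9]c1ccccn1`. As drawn, from left to right, this step is a 1,2-shift of silicon from carbon to oxygen in an acylsilane.

What sits on the reacting atoms at this end? Three atoms take part: Si4, C9 and O3. C9 is the carbonyl carbon, and it has three neighbours: O3 by a double bond, Si4 by a single bond, and a carbon of a pyridine ring by a single bond. That ring is six-membered and holds one nitrogen, and the ring carbon joined to C9 stands directly beside the nitrogen. Si4 bears two methyl groups and one hydrogen in addition to C9. O3 is bonded to C9 alone.

Which bonds change between the two ends? Si4-O3 forms. Si4-C9 breaks. The drawing therefore has one bond forming and one breaking, and both of them are at Si4. C9-O3 drops to a single bond, and it stays in place as the link between the two atoms.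

What stands at the product end? There O3 lies between Si4 and C9, with a single bond to each. C9 has two neighbours, O3 and the pyridine ring carbon, and it carries no hydrogen and no formal charge. Si4 has four neighbours at both ends: the two methyl carbons, its hydrogen, and then O3 in place of C9.

Which parts are drawn alike on both sides? The two methyl groups and the hydrogen stay on Si4 throughout. The pyridine ring stays on C9, and its nitrogen is bonded to none of the three reacting atoms in either structure. Silicon thus moves across the carbon-oxygen bond and carries its three other substituents along.

The calculation followed the path from the saddle point down to both ends. How far have Si4-O3 and Si4-C9 come at that saddle point, and where does this step stand among others of its class?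

At B3LYP-D3(BJ)/def2-SVP in the gas phase: electronic energies, counted from the minimum at the reactant end of the path; a bond's progress is the share made of its change in Wiberg bond order between the path's two ends. 42.6 kcal/mol up to the saddle point, +37.9 kcal/mol from end to end of the path. The saddle point has Si4-O3 at 1.85 Å (bond order 0.43) and Si4-C9 at 2.07 Å (bond order 0.46).

The 56 steps of its class, computed alike, have a median of 53% for how far the two forming and breaking bonds have come at the saddle point, and eight of ten lie between 50% and 61%; here it is 55% on the mean: this step lies inside that span. Up to a reaction energy of +31.7 kcal/mol, their median, these steps make up the less uphill half, with saddle points at a median of 51%; the other half at 57%: in this class the bonds have come less far at the saddle points of the less uphill steps; this step is of the more uphill half. Three classes, computed alike and ordered by their median reaction energies, each with that median and, behind it, the median of how far the bonds have come at its saddle points: a 1,3-dipolar cycloaddition of a nitrile imine to an alkene, 292 steps: -56.1 kcal/mol, 23%; a 1,3-dipolar cycloaddition of a diazo compound to a carbonyl group, 71 steps: -10.6 kcal/mol, 42%; this step's class, 56 steps: +31.7 kcal/mol, 53%. In this step's class the bonds have come within 8 points of the class's median in eight of ten or more of the steps: so much to allow for on a next step of the class; less far the less uphill that next step is. With the geometries unchanged, a better level, ωB97M-V/def2-TZVP, gives this step a barrier of 34.9 kcal/mol. For steps of this kind ωB97M-V/def2-TZVP puts the reaction energy about 7 kcal/mol lower than B3LYP-D3(BJ)/def2-SVP does, which would make it about +31 kcal/mol for this step. At ωB97M-V/def2-TZVP the median reaction energy for this step's class would be about +25 kcal/mol in place of +31.7 kcal/mol.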